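The dienophile `C[C:3](C)=[CH:7]C=O` carries two methyl groups on C3 and a formyl group on C7, the two carbons of its double bond. The diene `[CH2:1]=[CH:2][CH:9]=[CH2:8]` ends in two unsubstituted methylene carbons, C1 and C8, and these two ends are alike as drawn. The reaction as drawn is `[CH2:1]=[CH:2][CH:9]=[CH2:8].C[C:3](C)=[CH:7]C=O>>C[C:3]1(C)[CH2:1][CH:2]=[CH:9][CH2:8][C@H:7]1C=O`. Two bonds form: C1-C3 joins a methylene end to the carbon with the methyl groups, and C8-C7 joins the other methylene end to the carbon with the formyl group. In the same step C2-C9 rises to a double bond, while C1-C2, C9-C8 and C3-C7 each drop to a single bond. The product ring as drawn has six carbons and one double bond.

Both paths make the same two bonds, and they differ by name: endo and exo. On the endo path the formyl group on the dienophile points towards the diene's two inner carbons; on the exo path it points away from them. As drawn, the endo path leads to `C[C:3]1(C)[CH2:1][CH:2]=[CH:9][CH2:8][C@H:7]1C=O` and the exo path to `C[C:3]1(C)[CH2:1][CH:2]=[CH:9][CH2:8][C@@H:7]1C=O`, but these two structures are mirror images, and each path gives both. In both transition states the reacting atoms form a ring of six atoms, and the carbonyl group on C7 is s-cis, its oxygen on the same side of its bond to C7 as the double bond C3-C7.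

The forecaster reasoned that the endo arrangement would bring the aldehyde carbonyl under the forming diene system and gain a small attraction. The forecaster thought that the two methyl groups on C3 would weigh on both paths equally. The forecaster expected that the s-cis oxygen would sit close to the inner hydrogens of the diene on the endo path and would erode part of that attraction. The forecaster reasoned that the exo path would meet no penalty of its own with an unsubstituted diene. The forecaster expected that the endo path would have the lower barrier.

Here the level is ωB97M-V/def2-TZVP//B3LYP-D3(BJ)/def2-SVP in the gas phase, energies are told in electronic energy and a barrier is measured from the separated molecules, save where something else is named. The blind forecast that the endo path would have the lower barrier does not hold: the barrier in electronic energy above the separated molecules at ωB97M-V/def2-TZVP//B3LYP-D3(BJ)/def2-SVP in the gas phase on the exo path, 21.7 kcal/mol, and that on the endo path, 21.4 kcal/mol, are about the same. Put as a single gap, the barrier in electronic energy above the separated molecules at ωB97M-V/def2-TZVP//B3LYP-D3(BJ)/def2-SVP in the gas phase of the endo path and that of the exo path lie 0.3 kcal/mol apart, which counts as about the same. The endo path and the exo path lie too close to name a winner.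

The next question concerns the transition states themselves. By bond order is meant the Wiberg bond order in the IAO basis, by charge the IAO charge, at B3LYP-D3(BJ)/def2-SVP. As for position along each path, the transition state is early in both paths. Of the two forming bonds, at the endo transition state, C1-C3 is further along than C8-C7, and at the exo transition state, C1-C3 is further along than C8-C7. Setting the two structures next to each other, The two paths are about the same in the share of its change in bond order that C1-C3 has made, the share of its change in bond order that C8-C7 has made, the charge on C1, the charge on C8, the charge on C3 and the charge on C7, all at the transition state.

The product side comes next. The reaction energy in electronic energy between the separate, relaxed molecules of the two sides at ωB97M-V/def2-TZVP//B3LYP-D3(BJ)/def2-SVP in the gas phase on the exo path, -42.6 kcal/mol, and that on the endo path, -42.6 kcal/mol, are about the same. The barriers can also be read at the level used for the geometries, where the barrier in electronic energy above the separated molecules at B3LYP-D3(BJ)/def2-SVP in the gas phase on the exo path, 16.1 kcal/mol, and that on the endo path, 15.8 kcal/mol, are about the same.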